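`c1ccc(Cc2cc[c:1]([N:3]=[N+:8]=[N-:6])[n:7]c2)cc1`

On the left stands a pyridine ring with an azide chain on C1, and the ring nitrogen N7 is bonded directly to C1. The chain runs from N3, the atom bonded to C1, through N8 to the terminal N6. A benzyl group hangs on the ring, with one ring carbon between its point of attachment and N7. Written out, the step is `c1ccc(Cc2cc[c:1]([N:3]=[N+:8]=[N-:6])[n:7]c2)cc1>>c1ccc(Cc2cc[c:1]3[n:3][n:8][n:6][n:7]3c2)cc1`. The step drawn here, read from left to right, is an azide-tetrazole ring closure. The product as drawn carries a five-membered ring fused onto the six-membered ring. One new bond has to form, N7-N6, and it joins the end of the chain to the ring nitrogen.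

What has to be known before any barrier for this closure is taken at face value? The saddle point and the minima on both sides were optimised at B3LYP-D3(BJ)/def2-SVP in the gas phase. Every other level here is a single point on those geometries. So the questions are plain. How high is the barrier at the level of the geometries? What does each other level give for this one saddle point? Where does the product lie against the reactant at each level? And how far does each barrier stand from the starting number?

Energies are given in electronic energy at B3LYP-D3(BJ)/def2-SVP in the gas phase, unless something else is named, and a barrier is counted from the reactant at its lowest located minimum. The starting number is a barrier in electronic energy above the reactant at its lowest located minimum at B3LYP-D3(BJ)/def2-SVP in the gas phase that comes to 20.4 kcal/mol. One figure from one level invites a check, and the basis set is the place to begin. What comes out at B3LYP-D3(BJ)/def2-TZVP? The calculation gives a barrier in electronic energy above the reactant at its lowest located minimum at B3LYP-D3(BJ)/def2-TZVP//B3LYP-D3(BJ)/def2-SVP in the gas phase that comes to 20.3 kcal/mol. And what of PBE0-D3(BJ)/def2-SVP, and then PBE0-D3(BJ)/def2-TZVP? The saddle point stands at a barrier in electronic energy above the reactant at its lowest located minimum at PBE0-D3(BJ)/def2-SVP//B3LYP-D3(BJ)/def2-SVP in the gas phase that comes to 20.6 kcal/mol. The second of that pair brings a barrier in electronic energy above the reactant at its lowest located minimum at PBE0-D3(BJ)/def2-TZVP//B3LYP-D3(BJ)/def2-SVP in the gas phase that comes to 19.8 kcal/mol. Two levels remain to be asked. The first of them returns a barrier in electronic energy above the reactant at its lowest located minimum at M06-2X/def2-TZVP//B3LYP-D3(BJ)/def2-SVP in the gas phase that comes to 23.4 kcal/mol. The other returns a barrier in electronic energy above the reactant at its lowest located minimum at ωB97X-D/def2-SVP//B3LYP-D3(BJ)/def2-SVP in the gas phase that comes to 21.7 kcal/mol.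

A barrier tells only one end of the story, so what of the two sides of the step? Where does the fused product lie? The count begins with a reaction energy in electronic energy between the separate, relaxed molecules of the two sides at B3LYP-D3(BJ)/def2-SVP in the gas phase that comes to 0.7 kcal/mol. Next stands a reaction energy in electronic energy between the separate, relaxed molecules of the two sides at B3LYP-D3(BJ)/def2-TZVP//B3LYP-D3(BJ)/def2-SVP in the gas phase that comes to 0.7 kcal/mol. Then come a reaction energy in electronic energy between the separate, relaxed molecules of the two sides at PBE0-D3(BJ)/def2-SVP//B3LYP-D3(BJ)/def2-SVP in the gas phase that comes to -3.6 kcal/mol and a reaction energy in electronic energy between the separate, relaxed molecules of the two sides at PBE0-D3(BJ)/def2-TZVP//B3LYP-D3(BJ)/def2-SVP in the gas phase that comes to -5.0 kcal/mol. After them stand a reaction energy in electronic energy between the separate, relaxed molecules of the two sides at M06-2X/def2-TZVP//B3LYP-D3(BJ)/def2-SVP in the gas phase that comes to -2.8 kcal/mol and a reaction energy in electronic energy between the separate, relaxed molecules of the two sides at ωB97X-D/def2-SVP//B3LYP-D3(BJ)/def2-SVP in the gas phase that comes to -3.5 kcal/mol.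

One thing is still open: what separates each barrier from the starting number, level by level, in the order used so far? Beginning with the basis set, set against B3LYP-D3(BJ)/def2-SVP, B3LYP-D3(BJ)/def2-TZVP//B3LYP-D3(BJ)/def2-SVP moves the barrier, counted from the reactant at its lowest located minimum, by 0.1 kcal/mol, which counts as about the same, both in electronic energy in the gas phase. Turning to the next pair, set against B3LYP-D3(BJ)/def2-SVP, PBE0-D3(BJ)/def2-SVP//B3LYP-D3(BJ)/def2-SVP moves the barrier, counted from the reactant at its lowest located minimum, by 0.3 kcal/mol, which counts as about the same, both in electronic energy in the gas phase. For its partner, set against B3LYP-D3(BJ)/def2-SVP, PBE0-D3(BJ)/def2-TZVP//B3LYP-D3(BJ)/def2-SVP moves the barrier, counted from the reactant at its lowest located minimum, by 0.5 kcal/mol, which counts as about the same, both in electronic energy in the gas phase. Of the two levels that remain, set against B3LYP-D3(BJ)/def2-SVP, M06-2X/def2-TZVP//B3LYP-D3(BJ)/def2-SVP raises the barrier, counted from the reactant at its lowest located minimum, by 3.1 kcal/mol, both in electronic energy in the gas phase. Closing the row, set against B3LYP-D3(BJ)/def2-SVP, ωB97X-D/def2-SVP//B3LYP-D3(BJ)/def2-SVP raises the barrier, counted from the reactant at its lowest located minimum, by 1.4 kcal/mol, both in electronic energy in the gas phase.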